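The groups next to the reacting atoms can be read off `CC(C)(C)[C@H]1[C@H]([N+](=O)[O-])[C@@H:3]2[CH:6]=[CH:5][C@H:2]1[N:4]=[N:1]2>>CC(C)(C)[C@H]1[C@H]([N+](=O)[O-])[CH:3]=[CH:6][CH:5]=[CH:2]1.[N:4]#[N:1]`: the unlabelled ring carbon bonded to C2 carries a tert-butyl group, and the unlabelled ring carbon bonded to C3 carries a nitro group. These two substituted carbons are bonded to each other. C2 and C3 themselves each hold one hydrogen atom. Three links join C2 to C3 in the reactant. One runs through the two substituted carbons. A second runs through C5 and C6, which share a double bond, with C5 on C2 and C6 on C3. The third runs through N4 and N1, which also share a double bond, with N4 on C2 and N1 on C3. The six carbon atoms make up one six-membered ring. The nitrogen of the nitro group carries a formal positive charge and one of its oxygen atoms a formal negative charge, while N4 and N1 carry none. In the reaction C2-N4 breaks and N1-C3 breaks, and N4 and N1 leave as dinitrogen, in which N4-N1 rises to a triple bond. In the carbon ring, C2-C5 rises to a double bond, C3-C6 rises to a double bond, and C6-C5 drops to a single bond. The new carbon product is a cyclohexadiene, and C2 and C3 each now bear a double bond in place of the nitrogen atom. For this reaction's class there is a card (a summary in numbers, counted over reactions of one class), made from 49 reactions that we computed ourselves; as drawn, each is a retro-Diels-Alder loss of dinitrogen from the bridged adduct of an azine and an alkene or allene; without exception they start from the adduct of 3-methyl-1,2,4,5-tetrazine, pyridazine or a 1,2,4-triazine, and a monosubstituted alkene, an (E)-1,2-disubstituted alkene, a 1,1-disubstituted or trisubstituted alkene, or a cyclopropene; in all they have 14 to 17 non-hydrogen atoms. The setting: electronic energy, ωB97M-V/def2-TZVP//B3LYP-D3(BJ)/def2-SVP, the gas phase; a barrier is measured from the minimum at the reactant end of the path. With 11.2 kcal/mol as their median, eight of ten of the card's barriers fall between 9.3 kcal/mol and 12.3 kcal/mol. As an estimate for a member left out, the median of the others has a mean absolute error of 1.3 kcal/mol; for 88% of the members it lies within two kcal/mol. Made without this reaction, the estimate is 11.2 kcal/mol. The calculation on this reaction itself puts the barrier at 10.1 kcal/mol. Held against the range that eight in ten of the card's barriers fill, this barrier lies inside it. The estimate is 1.1 kcal/mol too high; this miss is about as large as the card's mean error, 1.3 kcal/mol. Of the two breaking bonds the card counts, in each reaction, the shorter and the longer; at the saddle point, the shorter breaking bond (C2-N4 here) spans 1.77 Å to 1.82 Å over the card's middle eight tenths, is estimated at 1.80 Å and calculated at 1.79 Å; the longer breaking bond (N1-C3 here) spans 1.81 Å to 1.86 Å over the card's middle eight tenths, is estimated at 1.83 Å and calculated at 1.86 Å.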